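All the forecaster had to go on was the drawing, the list of bonds that change, the level and the medium; it had no energy, no distance and no charge from the calculation. The reaction as drawn is `CC(C)O/[CH:2]=[CH:6]\[O:5][CH2:3][C:8]#[CH:1]>>CC(C)O[C@@H:2]([CH:1]=[C:8]=[CH2:3])[CH:6]=[O:5]`. The step drawn here, read from left to right, is a propargyl Claisen-type [3,3]-sigmatropic rearrangement to an allene.

Reading the left side, C2 carries the isopropoxy group and is double-bonded to C6. C6 carries O5, O5 is joined to the methylene carbon C3, and C3 sits on the alkyne, with C8 as its inner carbon and C1 as its terminal one. On the right side, C2 carries the isopropoxy group, the aldehyde carbon C6 and the allene end C1. So C2-C1 forms and O5-C3 breaks. C6-O5 rises to a double bond, C2-C6 drops to a single bond, C3-C8 rises to a double bond, and C8-C1 drops from triple to double. Counting along the chain from C2 through C6, O5, C3 and C8 to C1 gives six atoms, and the new bond joins the two ends of that chain.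

The forecaster reasoned that the isopropoxy group on C2 would feed electron density to that end of the vinyl ether (a mistake, since this donor enriches the far carbon, C6) and pair well with the supposedly electron-poor alkyne end, and that this should lower the barrier somewhat. The forecaster thought that the alkyne end would have to bend substantially to reach C2, and that this cost should push the barrier the other way. The forecaster expected the new aldehyde to help the overall energy but only partly the barrier. The forecaster concluded that these effects would settle on a single estimate of the barrier.

The forecaster reasoned that O5-C3 should stretch ahead of C2-C1 because the oxygen lone pairs would ease the partial charge growing at C3, a mistaken premise, since O5 is the atom leaving C3 and the isopropoxy oxygen is not conjugated with that carbon. On that premise, it thought the donor on C2 would encourage that charge separation. It expected C2-C1 to remain long at the transition state. The forecaster pictured both bonds roughly midway through their change, and it concluded that the transition state would sit centrally on the path.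

Now for the calculation, beginning with the height of the climb. What follows is electronic energy at M06-2X/def2-TZVP on geometries from B3LYP-D3(BJ)/def2-SVP in the gas phase wherever nothing else is named, with each barrier counted from the reactant at its lowest located minimum. Here the calculation gives a barrier of 32.9 kcal/mol in electronic energy above the reactant at its lowest located minimum at M06-2X/def2-TZVP//B3LYP-D3(BJ)/def2-SVP in the gas phase. The blind forecast of 27.0 kcal/mol for the barrier in electronic energy above the reactant at its lowest located minimum at M06-2X/def2-TZVP//B3LYP-D3(BJ)/def2-SVP in the gas phase lies 5.9 kcal/mol under the calculated value. The overall balance of the step is a -19.0 kcal/mol reaction energy in electronic energy between the separate, relaxed molecules of the two sides at M06-2X/def2-TZVP//B3LYP-D3(BJ)/def2-SVP in the gas phase.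

Next comes the top of the climb itself. The path has a single stage, and its transition state carries a single imaginary frequency of 381i cm-1.

On the bond that has to break, the path opens with an O5-C3 distance of 1.42 Å at the reactant end of the path. Next comes an O5-C3 distance of 1.95 Å at the transition state. The forecast of 1.95 Å for O5-C3 is exactly the calculated value and counts as a hit. For the new bond the path offers a C2-C1 distance of 1.52 Å at the product end of the path and a C2-C1 distance of 2.42 Å at the transition state. The forecast of 2.20 Å for C2-C1 is 0.22 Å shorter than the calculated value.

How far have the bonds come in electronic terms? Bond orders are Wiberg bond orders in the IAO basis and charges are IAO charges, at B3LYP-D3(BJ)/def2-SVP. The reaction centre shows C2-C1 with a bond order of 0.22 at the transition state and O5-C3 with a bond order of 0.42. Around them stand C6-O5 with a bond order of 1.39 and C3-C8 with a bond order of 1.40. The old double and triple bonds show C2-C6 with a bond order of 1.40 and C8-C1 with a bond order of 2.48. In terms of progress, C2-C1 stands at 23% of its change in bond order, and O5-C3 stands at 56% of its change in bond order. Along the path C2-C1 lags behind O5-C3. C2-C1 makes up 42% of the stretching of the two forming and breaking bonds in the imaginary mode, and O5-C3 makes up 58% of the stretching of the two forming and breaking bonds in the imaginary mode. On average the two forming and breaking bonds stand at 39% of their change in bond order at the transition state. The blind forecast that the transition state would be central does not hold: this is an early transition state.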